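`C[Si](C)(C)[C@H:4]1[C:1](=O)[CH:5]=[C:9]1c1ccco1>>C[Si](C)(C)/[CH:4]=[C:9](/c1ccco1)[CH:5]=[C:1]=O`

`COC[C:9]1=[CH:5][C:1](=O)[C@H:4]1[Si](C)(C)C>>COC/[C:9]([CH:5]=[C:1]=O)=[CH:4]/[Si](C)(C)C`

Taken from left to right as drawn, the one reaction is an electrocyclic ring opening of a cyclobutenone to a vinylketene and so is the other.

Same in the 2-furyl member and the methoxymethyl member: the left-hand side is a four-membered ring of C1, C4, C9 and C5, with the carbonyl oxygen on C1, the trimethylsilyl group and a hydrogen on C4, and a double bond between C5 and C9. On the right-hand side these four carbons make an open chain, in the sequence C4, C9, C5, C1, with the oxygen on C1 at its end. Now the bond changes, told once for both. C1-C4 breaks, and with it the ring is gone. C9-C4 rises to a double bond. C1-C5 rises to a double bond as well, which leaves C1 with two double bonds, one to C5 and one to its oxygen. C5-C9 drops to a single bond. The changed group is the one on C9. In the 2-furyl member that's a furan ring, joined to C9 through the ring carbon next to the ring oxygen. In the methoxymethyl member it's a methylene carbon on C9, with the methoxy oxygen bonded to that methylene. On both sides the group sits on C9, an atom whose bonds change, with C4 and C5 as its neighbours.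

The same structures, optimised at B3LYP-D3(BJ)/def2-SVP, are used for both kinds of energy, and the harmonic frequencies come from that level; the four reaction energies are computed at B3LYP-D3(BJ)/def2-SVP for the gas phase; a reaction energy is, for both members, the difference between the reactant and the product, each at its lowest located minimum, left-hand side subtracted from right-hand side; which member has the lower, that is the more negative, reaction energy is said only for differences above 1.0 kcal/mol; the zero-point-corrected energy of a molecule is its electronic energy together with what its harmonic vibrations hold at absolute zero.

The 2-furyl member has a reaction energy of 1.2 kcal/mol in electronic energy, the methoxymethyl member one of -3.9 kcal/mol; the methoxymethyl member's reaction energy is the lower of the two, by 5.1 kcal/mol.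

For the reaction energy in the zero-point-corrected energy the calculation returns 0.3 kcal/mol for the 2-furyl member and -4.9 kcal/mol for the methoxymethyl member, so that the methoxymethyl member lies 5.2 kcal/mol lower.

The methoxymethyl member's reaction energy less the 2-furyl member's equals the energy of an exchange on paper, in which the methoxymethyl member's reaction runs forwards and the 2-furyl member's backwards.

On going from electronic energy to the zero-point-corrected energy the reaction energy of the 2-furyl member shifts by -0.9 kcal/mol, the one of the methoxymethyl member by -1.0 kcal/mol; the difference reads -5.1 kcal/mol in electronic energy and -5.2 kcal/mol in the zero-point-corrected energy and so changes by 0.1 kcal/mol.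

From 256 reactions of this class 275 pairs were formed and counted: a reaction energy shifts by 1.1 kcal/mol in the median, a difference by 0.2 kcal/mol (sizes only); eight in ten differences change by 0.4 kcal/mol at most; a lower member can be named in electronic energy in 198 pairs: in the zero-point-corrected energy the same member is lower in 193, the other in none, and the call is too close in 5; this pair is part of that count.

On a further pair from this class, the difference in the zero-point-corrected energy can be put equal to the one in electronic energy, a rule that is off by 0.4 kcal/mol or less eight times out of ten; in 193 of the 198 ranked pairs the lower member stays the same; single reaction energies are shifted at least twice as much, 1.1 kcal/mol against 0.2 kcal/mol in the median; the accuracy of the harmonic treatment is not what these counts test.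

This pair: a change of 0.1 kcal/mol in the difference, within the 0.4 kcal/mol that covers eight pairs in ten; in electronic energy as in the zero-point-corrected energy, the lower reaction energy belongs to the methoxymethyl member.

How often such an estimate holds was counted on some computed cases of the class; for further cases it may hold less often.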